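In `O=C1C=CC(=O)N1C[CH:2]=[CH2:6].C[C:8](=[O:10])[O:3][OH:1]>>O=C1C=CC(=O)N1C[C@@H:2]1[CH2:6][O:1]1.C[C:8]([OH:10])=[O:3]`, C2 carries a methylene group that joins it to the nitrogen of a five-membered ring, where that nitrogen stands between two carbonyl groups. C6, the other alkene carbon, is a methylene end with no further substituent. On the partner molecule, O1 carries H1 and is bound to O3. O3 is bound to C8, and C8 also carries the carbonyl oxygen O10 and a methyl group.

As drawn, from left to right, this step is an epoxidation of an alkene by a peracid (the Prilezhaev reaction).

The drawn structures fix what has to change. C6-O1 and C2-O1 form, and C6-C2 drops to a single bond, so O1 closes a three-membered ring with C2 and C6. O1-O3 and O1-H1 break, and H1-O10 forms. C8-O10 drops to a single bond, and O3-C8 rises to a double bond. The five-membered ring is drawn alike on both sides.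

The saddle point and the minima on both sides were optimised at B3LYP-D3(BJ)/def2-SVP, and each other level here is a single point on those geometries. How high is the barrier at each level, and how far does the number differ from one level to the next? What reaction energy does each level give?

Unless the sentence names something else, read every energy as electronic energy at B3LYP-D3(BJ)/def2-SVP in the gas phase and every barrier as measured from the separated molecules.

Begin with the shifts, and with a change of basis set alone: in electronic energy in the gas phase, the change from B3LYP-D3(BJ)/def2-SVP to B3LYP-D3(BJ)/def2-TZVP//B3LYP-D3(BJ)/def2-SVP raises the barrier, counted from the separated molecules, by 3.2 kcal/mol. The remaining levels come one functional at a time, each counted from the geometry's own level. For the next of them, in electronic energy in the gas phase, the change from B3LYP-D3(BJ)/def2-SVP to B3LYP/def2-SVP//B3LYP-D3(BJ)/def2-SVP raises the barrier, counted from the separated molecules, by 6.3 kcal/mol. With the basis set changed as well, in electronic energy in the gas phase, the change from B3LYP-D3(BJ)/def2-SVP to B3LYP/6-31G(d)//B3LYP-D3(BJ)/def2-SVP raises the barrier, counted from the separated molecules, by 5.0 kcal/mol. The last two levels share another functional. For the one with the split-valence Pople basis set, in electronic energy in the gas phase, the change from B3LYP-D3(BJ)/def2-SVP to M06-2X/6-31G(d)//B3LYP-D3(BJ)/def2-SVP raises the barrier, counted from the separated molecules, by 13.5 kcal/mol. For the other, in electronic energy in the gas phase, the change from B3LYP-D3(BJ)/def2-SVP to M06-2X/def2-TZVP//B3LYP-D3(BJ)/def2-SVP raises the barrier, counted from the separated molecules, by 16.9 kcal/mol.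

Now the barriers themselves, in the same order. The geometry's own level gives the step a barrier of 12.3 kcal/mol in electronic energy above the separated molecules at B3LYP-D3(BJ)/def2-SVP in the gas phase. Next stands a barrier of 15.5 kcal/mol in electronic energy above the separated molecules at B3LYP-D3(BJ)/def2-TZVP//B3LYP-D3(BJ)/def2-SVP in the gas phase. Then comes a barrier of 18.6 kcal/mol in electronic energy above the separated molecules at B3LYP/def2-SVP//B3LYP-D3(BJ)/def2-SVP in the gas phase. The step then shows a barrier of 17.3 kcal/mol in electronic energy above the separated molecules at B3LYP/6-31G(d)//B3LYP-D3(BJ)/def2-SVP in the gas phase. The next entry is a barrier of 25.8 kcal/mol in electronic energy above the separated molecules at M06-2X/6-31G(d)//B3LYP-D3(BJ)/def2-SVP in the gas phase. The series closes with a barrier of 29.2 kcal/mol in electronic energy above the separated molecules at M06-2X/def2-TZVP//B3LYP-D3(BJ)/def2-SVP in the gas phase.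

The reaction energies remain, again in that order. The calculation opens this series with a -48.6 kcal/mol reaction energy in electronic energy between the separate, relaxed molecules of the two sides at B3LYP-D3(BJ)/def2-SVP in the gas phase. Next stands a -45.7 kcal/mol reaction energy in electronic energy between the separate, relaxed molecules of the two sides at B3LYP-D3(BJ)/def2-TZVP//B3LYP-D3(BJ)/def2-SVP in the gas phase. Then comes a -49.2 kcal/mol reaction energy in electronic energy between the separate, relaxed molecules of the two sides at B3LYP/def2-SVP//B3LYP-D3(BJ)/def2-SVP in the gas phase. The step then shows a -47.8 kcal/mol reaction energy in electronic energy between the separate, relaxed molecules of the two sides at B3LYP/6-31G(d)//B3LYP-D3(BJ)/def2-SVP in the gas phase. The next entry is a -54.7 kcal/mol reaction energy in electronic energy between the separate, relaxed molecules of the two sides at M06-2X/6-31G(d)//B3LYP-D3(BJ)/def2-SVP in the gas phase. The series closes with a -53.5 kcal/mol reaction energy in electronic energy between the separate, relaxed molecules of the two sides at M06-2X/def2-TZVP//B3LYP-D3(BJ)/def2-SVP in the gas phase. Outside that comparison, ωB97M-V/def2-TZVP, which benchmarks usually find more accurate, gives this step a barrier of 24.7 kcal/mol on the same geometries. ωB97M-V/def2-TZVP also gives this step a reaction energy of -49.9 kcal/mol, though there it is not clearly the better level.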